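`Clc1cccc([N:8]=[N+:7]=[N-:4])c1.C[C:2]1=[C:9](C)C(=O)OC1=O`

On the alkene of the cyclic anhydride, C2 and C9 each carry a methyl group and a ring carbonyl, while on the azide N8 carries the phenyl ring with its meta chlorine and N4 stands at the free end, in the reaction `Clc1cccc([N:8]=[N+:7]=[N-:4])c1.C[C:2]1=[C:9](C)C(=O)OC1=O>>C[C@:2]12C(=O)OC(=O)[C@@:9]1(C)[N:4]=[N:7][N:8]2c1cccc(Cl)c1`. As drawn, from left to right, this step is a 1,3-dipolar cycloaddition of an azide to an alkene. The new bonds are N8-C2 and N4-C9. C2-C9 drops to a single bond, and N8-N7 drops to a single bond as well. At the transition state the reacting atoms form a ring of five atoms.

The forecaster reasoned that the two carbonyl groups would make the alkene electron-poor. It also thought that the azide would be a reasonably nucleophilic dipole, though it mistook N4 for the nucleophilic end, which in an azide is the substituted nitrogen, here N8. That pairing should lower the barrier relative to an unactivated alkene. The methyl and carbonyl groups on both carbons should hinder the approach of the two nitrogens. The forecaster expected a further cost from bending the linear azide and from losing the conjugation of the alkene with the carbonyls. The barrier was expected to land somewhat above that of an azide with a simple monosubstituted electron-poor alkene. The forecaster expected a clear release of energy overall, since one carbon-carbon pi bond and one nitrogen-nitrogen pi bond would give way to two nitrogen-carbon bonds. It reasoned that the methyl groups pressing on each other and the fused rings would erode part of that gain. The lost conjugation should erode it further.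

From here on, unless the sentence names something else, read every energy as electronic energy at ωB97M-V/def2-TZVP on geometries from B3LYP-D3(BJ)/def2-SVP in the gas phase and every barrier as measured from the separated molecules. The climb to the saddle point is a barrier of 19.9 kcal/mol at ωB97M-V/def2-TZVP//B3LYP-D3(BJ)/def2-SVP in the gas phase, in electronic energy, above the separated molecules. The blind forecast of 21.0 kcal/mol for the barrier in electronic energy above the separated molecules at ωB97M-V/def2-TZVP//B3LYP-D3(BJ)/def2-SVP in the gas phase came out 1.1 kcal/mol too high, which counts as a hit.

The two molecules also form a complex on the way to the saddle point, and that gives a second starting point. That zero yields a barrier of 29.1 kcal/mol at ωB97M-V/def2-TZVP//B3LYP-D3(BJ)/def2-SVP in the gas phase, in electronic energy, above the complex of the two partners. The gap between the two zeros can be read at the level of the geometries too. Counted from the complex of the two partners the barrier in electronic energy at B3LYP-D3(BJ)/def2-SVP in the gas phase is 12.4 kcal/mol higher than counted from the separated molecules. The depth of the complex is no sharp number here: in a double-zeta basis close partners borrow each other's basis functions, and that lowers both the complex and the transition state by a few kcal/mol against the separated molecules.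

Next comes the level of theory, on unchanged structures. Level after level on the same structures (the saddle point and the minima on both sides, from B3LYP-D3(BJ)/def2-SVP), the barrier in electronic energy above the separated molecules in the gas phase reads 14.0 kcal/mol at B3LYP-D3(BJ)/def2-SVP, 19.1 kcal/mol at B3LYP-D3(BJ)/def2-TZVP, 18.4 kcal/mol at PBE0-D3(BJ)/def2-TZVP and 19.9 kcal/mol at ωB97M-V/def2-TZVP. Set against the geometry's own level, going from B3LYP-D3(BJ)/def2-SVP to B3LYP-D3(BJ)/def2-TZVP//B3LYP-D3(BJ)/def2-SVP, in electronic energy in the gas phase, raises the barrier, counted from the separated molecules, by 5.1 kcal/mol. Going from B3LYP-D3(BJ)/def2-SVP to PBE0-D3(BJ)/def2-TZVP//B3LYP-D3(BJ)/def2-SVP, in electronic energy in the gas phase, raises the barrier, counted from the separated molecules, by 4.4 kcal/mol.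

The step ends with a reaction energy of -9.5 kcal/mol at ωB97M-V/def2-TZVP//B3LYP-D3(BJ)/def2-SVP in the gas phase, in electronic energy, between the minima at the two ends of the path. The same path has a reaction energy of -2.3 kcal/mol at B3LYP-D3(BJ)/def2-SVP in the gas phase, in electronic energy, between the minima at the two ends of the path. The step as a whole has a reaction energy of -20.2 kcal/mol at ωB97M-V/def2-TZVP//B3LYP-D3(BJ)/def2-SVP in the gas phase, in electronic energy, between the separate, relaxed molecules of the two sides. The blind forecast of -24.0 kcal/mol for the reaction energy in electronic energy between the separate, relaxed molecules of the two sides at ωB97M-V/def2-TZVP//B3LYP-D3(BJ)/def2-SVP in the gas phase came out 3.8 kcal/mol too low.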